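Which bonds have to be made and broken in `Clc1cccc([C:10]([CH:3]=[C:1]=[O:2])=[O:7])c1.CO[C:6]#[CH:9]>>CO[c:6]1[o:7][c:10](-c2cccc(Cl)c2)[cH:3][c:1](=[O:2])[cH:9]1`? The step drawn here, read from left to right, is a [4+2] cycloaddition of an alpha-oxoketene with an alkyne to a 4H-pyran-4-one. Two bonds form, O7-C6 and C1-C9, and no atom leaves either molecule.

What are the two partners? Take `[O:2]=[C:1]=[CH:3][C:10](=[O:7])c1cccc(Cl)c1`, the alpha-oxoketene. Read its chain from one end: O2 is double-bonded to C1, C1 is double-bonded to C3, C3 carries one hydrogen and a single bond to C10, and C10 is a carbonyl carbon with O7 as its oxygen. C10 also carries the aryl ring, a benzene ring with a chlorine meta to the point of attachment. Now take `[CH:9]#[C:6]OC`, the alkyne: a triple bond joins C6, which bears a methoxy group, to C9, which bears a hydrogen.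

Which atoms meet? O7, the carbonyl oxygen, bonds to C6, the carbon with the methoxy group. C1, the ketene carbon that holds O2, bonds to C9, the alkyne carbon with the hydrogen.

And what happens to the bonds in between? O7-C10 drops to a single bond. C10-C3 rises to a double bond. C3-C1 drops to a single bond. C6-C9 drops from a triple to a double bond. O2-C1 is drawn as a double bond on both sides.

What is new in `CO[c:6]1[cH:9][c:1](=[O:2])[cH:3][c:10](-c2cccc(Cl)c2)[o:7]1`? A six-membered ring made of O7, C6, C9, C1, C3 and C10. O2 is now the carbonyl oxygen on ring carbon C1, and O7 is the ring oxygen between the methoxy-bearing C6 and the aryl-bearing C10.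

Geometries from B3LYP-D3(BJ)/def2-SVP; on them electronic energies in the gas phase, barriers from the separated molecules. At B3LYP/def2-SVP this step's barrier is 8.2 kcal/mol, at B3LYP-D3(BJ)/def2-SVP 2.7 kcal/mol: a move by -5.5 kcal/mol. Of its class 127 steps are computed alike: for them that move has a median of -6.0 kcal/mol, and eight of ten lie between -6.9 kcal/mol and -5.2 kcal/mol: this step lies inside that span. In eight of ten or more of these steps the class's median, added to the barrier at B3LYP/def2-SVP, gave the barrier at B3LYP-D3(BJ)/def2-SVP to within 0.9 kcal/mol: on a next step of the class computed alike allow for that much. This step's own sum, 2.2 kcal/mol, misses its barrier at B3LYP-D3(BJ)/def2-SVP by 0.5 kcal/mol: within the allowance; with nothing added the two barriers lie 5.5 kcal/mol apart; this step is one of the 127 steps counted.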